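`CCCC[C@:9]1([Cl:3])[N:2]=[N:8]1>>CCCC[C:9][Cl:3].[N:2]#[N:8]`

`FC(F)(F)OC[C@@:9]1([Cl:3])[N:2]=[N:8]1>>FC(F)(F)OC[C:9][Cl:3].[N:2]#[N:8]`

Read from left to right, both reactions drawn here are of one class: each is a loss of dinitrogen from a diazirine to a carbene.

What stays the same in the propyl member and the trifluoromethoxy member is the reacting end of the molecule: a three-membered diazirine ring with a double bond between its two nitrogens. The ring atoms are C9, N2 and N8, and C9 also carries the chlorine Cl3 and a carbon chain. The bond changes as drawn are shared by both reactions: C9-N2 and C9-N8 break, and no bond forms between atoms that were apart. N2 and N8 leave as one unit, and their double bond ends up as the triple bond of dinitrogen. Cl3 stays on C9.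

The two molecules differ in the chain. In each, C9 is attached to a methylene carbon, which is not a reacting atom. In the propyl member, that methylene carbon carries a propyl group, making a straight chain of four carbons on C9. In the trifluoromethoxy member, it carries a trifluoromethoxy group, attached through oxygen. The changed group therefore sits on the atom next to C9, and the ring is the same in both. Each reaction gives dinitrogen and a carbene, in which C9 holds Cl3 and the chain and has no nitrogen attached.

Both members' barriers are counted from the reactant at its lowest located minimum; the level B3LYP-D3(BJ)/def2-SVP and the gas phase apply to every barrier here; a gap is called only where it is larger than 1.0 kcal/mol; each structure is optimised at B3LYP-D3(BJ)/def2-SVP, and the harmonic frequencies are computed on it at the same level; a zero-point-corrected energy holds the electronic energy and the zero-point energy of the harmonic vibrations.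

The propyl member comes to a barrier of 34.7 kcal/mol in electronic energy, the trifluoromethoxy member to one of 31.8 kcal/mol; the gap is 2.9 kcal/mol, and the lower barrier is the trifluoromethoxy member's.

In the zero-point-corrected energy, the propyl member has a barrier of 32.2 kcal/mol and the trifluoromethoxy member one of 29.5 kcal/mol; the trifluoromethoxy member's is the lower by 2.7 kcal/mol.

The change from electronic energy to the zero-point-corrected energy moves the propyl member's barrier by -2.5 kcal/mol and the trifluoromethoxy member's by -2.3 kcal/mol; the trifluoromethoxy member's barrier less the propyl member's makes a gap of -2.9 kcal/mol before the change and of -2.7 kcal/mol after, a move of 0.2 kcal/mol.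

Taking the counted pairs of the class together, 102 pairs of 78 reactions, by size, the median move is 2.3 kcal/mol for a barrier and 0.1 kcal/mol for a gap, and eight gaps of ten move by 0.2 kcal/mol or less; counted over the 60 pairs whose gap is called in electronic energy: the same order in the zero-point-corrected energy in 58, the other order in none, too close to call in 2; this pair is one of those counted.

Where a further pair of the class comes in, the estimate of the gap in the zero-point-corrected energy is the gap in electronic energy, to within 0.2 kcal/mol in eight cases of ten; a barrier by itself moves by 2.3 kcal/mol in the median, at least twice as far as a gap (0.1 kcal/mol); these numbers are on the change of the kind of energy alone, not on how true the harmonic treatment is.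

With 0.2 kcal/mol, the move of this pair's gap lies within the allowance of 0.2 kcal/mol; the order of the two holds, with the trifluoromethoxy member the lower in electronic energy as in the zero-point-corrected energy.

How often such an estimate holds was counted on some computed cases of the class; for further cases it may hold less often.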